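Let us put the two molecules side by side on the board: the tert-butyl member, `CC[C:6](=O)[O:1]/[C:9](C)=[N:8]/C(C)(C)C`, and the benzyl member, `CC[C:6](=O)[O:1]/[C:9](C)=[N:8]/Cc1ccccc1`. In both, C6 carries an ethyl group and a carbonyl oxygen and is bonded to O1. O1 is bonded to C9, and C9 carries a methyl group and a double bond to N8. The one thing we vary is the group on N8. The tert-butyl member has a carbon with three methyl groups there, and the benzyl member has a methylene joined to a phenyl ring.

Now the step as drawn: `CC[C:6](=O)[O:1]/[C:9](C)=[N:8]/C(C)(C)C>>CC[C:6](=O)[N:8](C(C)(C)C)[C:9](C)=[O:1]`. N8-C6 forms and O1-C6 breaks, so the acyl group moves from O1 to N8. C9-O1 rises to a double bond, and C9-N8 drops to a single bond. The group we vary therefore stands directly on an atom that gains a bond.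

What should that change do? The forecaster reasoned that the group on N8 would be pressed against the incoming acyl group at the transition state. The forecaster argued that the three methyls of a tert-butyl group could not turn away from that acyl group, while a benzyl group could swing its flat ring aside. The forecaster judged that any electronic help from the tert-butyl group should be slight. The forecaster expected the benzyl member to have the lower barrier, and it guessed a size for the gap between the two.

Unless something else is named, an energy here is an electronic energy at ωB97M-V/def2-TZVP on geometries from B3LYP-D3(BJ)/def2-SVP in the gas phase and a barrier is counted from the reactant at its lowest located minimum. Turning to the two barriers, the blind forecast that the benzyl member would have the lower barrier does not hold: the barrier in electronic energy above the reactant at its lowest located minimum at ωB97M-V/def2-TZVP//B3LYP-D3(BJ)/def2-SVP in the gas phase for the tert-butyl member, 17.6 kcal/mol, is lower than that for the benzyl member, 18.9 kcal/mol. The blind forecast of 3.0 kcal/mol for the gap by which the benzyl member would lie below the other, both barriers taken in electronic energy above the reactant at its lowest located minimum at ωB97M-V/def2-TZVP//B3LYP-D3(BJ)/def2-SVP in the gas phase, came out 4.3 kcal/mol too large. From member to member, in the calculation, the barrier in electronic energy above the reactant at its lowest located minimum at ωB97M-V/def2-TZVP//B3LYP-D3(BJ)/def2-SVP in the gas phase of the tert-butyl member lies 1.3 kcal/mol below that of the benzyl member.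

Next we look at each member's transition state. By bond order is meant the Wiberg bond order in the IAO basis, by charge the IAO charge, at B3LYP-D3(BJ)/def2-SVP. The group we varied sits on N8, and the bond to ask about next is N8-C6; then comes O1-C6, and we also want the charges on N8, O1 and C6. The two members are about the same in the share of its change in bond order that N8-C6 has made, the share of its change in bond order that O1-C6 has made, the charge on N8, the charge on O1 and the charge on C6, all at the transition state. Within the tert-butyl member itself, at the transition state of the tert-butyl member, O1-C6 and N8-C6 are about equally far along. As for its place along the path, the transition state is central in both members.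

Now we follow each member down to its product, where the reaction energy in electronic energy between the reactant and the product, each at its lowest located minimum at ωB97M-V/def2-TZVP//B3LYP-D3(BJ)/def2-SVP in the gas phase for the benzyl member, -16.0 kcal/mol, is lower than that for the tert-butyl member, -8.0 kcal/mol. Back at the barriers, we can read them once more on the geometries themselves: the barrier in electronic energy above the reactant at its lowest located minimum at B3LYP-D3(BJ)/def2-SVP in the gas phase for the tert-butyl member, 16.0 kcal/mol, is lower than that for the benzyl member, 17.3 kcal/mol.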